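In `CC[CH2:3]/[C:4](Cl)=[CH:10]\[CH:5]=[CH:8]/[CH:9]=[CH2:7]>>CC/[CH:3]=[C:4](Cl)/[CH:10]=[CH:5]\[CH:8]=[CH:9]/[CH3:7]`, C3 carries an ethyl group and H3, C4 next to it carries the chlorine, and C7 is the methylene end of the chain. As drawn, from left to right, this step is a [1,7]-sigmatropic hydrogen shift. The H3-C3 bond breaks and the H3-C7 bond forms. C3-C4, C10-C5 and C8-C9 each rise to a double bond, while C4-C10, C5-C8 and C9-C7 each drop to a single bond.

The forecaster reasoned that the internal cis double bonds would let the chain curl into a helical shape that brought H3 over C7. It argued that this shape and a partial loss of conjugation should cost energy. The ethyl group on C3 was thought to make the breaking bond easy to cleave. The forecaster judged that these factors would set the height of the barrier. The forecaster expected the product to lie below the reactant because a terminal double bond would give way to an internal one. It reasoned that the cis geometry along the chain would limit that gain.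

Now for the height of the climb. The level is ωB97M-V/def2-TZVP//B3LYP-D3(BJ)/def2-SVP in the gas phase and the energies are given in electronic energy, unless something else is named; a barrier is counted from the reactant at its lowest located minimum. The calculation gives a barrier of 28.6 kcal/mol in electronic energy above the reactant at its lowest located minimum at ωB97M-V/def2-TZVP//B3LYP-D3(BJ)/def2-SVP in the gas phase. The blind forecast of 25.0 kcal/mol for the barrier in electronic energy above the reactant at its lowest located minimum at ωB97M-V/def2-TZVP//B3LYP-D3(BJ)/def2-SVP in the gas phase was 3.6 kcal/mol too low.

Next, we add the thermal terms one at a time. With zero-point energy included, the climb comes out as a barrier of 25.7 kcal/mol in electronic energy with zero-point energy above the reactant at its lowest located minimum at ωB97M-V/def2-TZVP//B3LYP-D3(BJ)/def2-SVP in the gas phase. Enthalpy gives a barrier of 24.9 kcal/mol in enthalpy above the reactant at its lowest located minimum at ωB97M-V/def2-TZVP//B3LYP-D3(BJ)/def2-SVP in the gas phase. The quantity that governs the rate of a step is the work of carrying the reactant up to the saddle point with thermal motion counted in. The harmonic treatment yields a barrier of 27.5 kcal/mol in free energy (harmonic, 1 atm) above the reactant at its lowest located minimum at ωB97M-V/def2-TZVP//B3LYP-D3(BJ)/def2-SVP in the gas phase. Handling the low modes differently, on the molar standard state, gives a barrier of 26.8 kcal/mol in free energy (low modes after Grimme, 1 M) above the reactant at its lowest located minimum at ωB97M-V/def2-TZVP//B3LYP-D3(BJ)/def2-SVP in the gas phase.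

Now keep the geometries and swap the method. Side by side, with the saddle point and the minima on both sides kept as optimised at B3LYP-D3(BJ)/def2-SVP, the barrier in electronic energy above the reactant at its lowest located minimum in the gas phase comes to 22.5 kcal/mol at B3LYP-D3(BJ)/def2-SVP, 26.6 kcal/mol at M06-2X/6-311+G(d,p), 22.4 kcal/mol at PBE0-D3(BJ)/def2-TZVP, 26.0 kcal/mol at ωB97X-D/6-311+G(d,p) and 28.6 kcal/mol at ωB97M-V/def2-TZVP.

Solvent models come last. First, going from the gas phase to the SMD (solvation model based on density) continuum model of acetonitrile at B3LYP-D3(BJ)/def2-SVP, in electronic energy, moves the barrier, counted from the reactant at its lowest located minimum, by 0.5 kcal/mol, which counts as about the same. Then, going from the gas phase to the SMD (solvation model based on density) continuum model of toluene at B3LYP-D3(BJ)/def2-SVP, in electronic energy, moves the barrier, counted from the reactant at its lowest located minimum, by 0.1 kcal/mol, which counts as about the same.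

That leaves where the step leads. The path has a -3.3 kcal/mol reaction energy in electronic energy between the minima at the two ends of the path at ωB97M-V/def2-TZVP//B3LYP-D3(BJ)/def2-SVP in the gas phase. The calculation adds a 1.3 kcal/mol reaction energy in electronic energy between the separate, relaxed molecules of the two sides at ωB97M-V/def2-TZVP//B3LYP-D3(BJ)/def2-SVP in the gas phase. On the energy of the whole change, the blind forecast of -4.0 kcal/mol for the reaction energy in electronic energy between the separate, relaxed molecules of the two sides at ωB97M-V/def2-TZVP//B3LYP-D3(BJ)/def2-SVP in the gas phase was 5.3 kcal/mol too low.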